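`C/[C:9](=[CH:7]/[C:4](c1ccco1)=[O:2])[O:3][SiH:6](C)C`

Three groups sit around the reacting atoms: a methyl group on C9, a furan ring on C4 and a dimethylsilyl group on O3, as drawn in `C/[C:9](=[CH:7]/[C:4](c1ccco1)=[O:2])[O:3][SiH:6](C)C>>C[C:9](/[CH:7]=[C:4](/c1ccco1)[O:2][SiH:6](C)C)=[O:3]`. The step drawn here, read from left to right, is a 1,5-shift of a silyl group between the two oxygens of a silyl enol ether of a 1,3-dicarbonyl compound.

In the reactant, C9 carries the methyl group and O3 and is double-bonded to C7. C7 bears one hydrogen and links C9 to C4. C4 is a ketone carbon: it is double-bonded to O2 and bears the furan ring through the ring carbon next to the ring oxygen. Si6 is bonded to O3 and carries two methyl groups and one hydrogen. O2 has no partner beyond C4. On the C7-C9 double bond as drawn, O3 and C4 stand on the same side, and the chain O3, C9, C7, C4, O2 joins the two oxygens.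

Two bonds to silicon change: O2-Si6 forms and O3-Si6 breaks. In the same step, C9-O3 rises to a double bond, C4-C7 rises to a double bond, C7-C9 drops to a single bond and O2-C4 drops to a single bond. The furan ring, the methyl group on C9 and the methyl groups and hydrogen on Si6 keep their bonds as drawn.

The new bonds in `C[C:9](=[O:3])/[CH:7]=[C:4](\[O:2][SiH:6](C)C)c1ccco1` are O2-Si6 and the double bonds C4-C7 and C9-O3. C9 is now a ketone carbon bearing the methyl group, and C4 bears the silylated O2 and the furan ring. On the C4-C7 double bond as drawn, O2 and C9 stand on the same side.

Counted from the reactant at its lowest located minimum: electronic energies, gas phase, geometries from B3LYP-D3(BJ)/def2-SVP throughout. +0.6 kcal/mol: by so much this step's barrier moves from B3LYP-D3(BJ)/def2-SVP, 6.7 kcal/mol, to B3LYP-D3(BJ)/def2-TZVP, 7.3 kcal/mol. That move has a median of +0.8 kcal/mol in its class (49 steps computed alike) and runs from +0.2 kcal/mol to +1.5 kcal/mol in eight of ten: this step lies inside that span. The barrier at B3LYP-D3(BJ)/def2-SVP with the class's median added came within 0.7 kcal/mol of the barrier at B3LYP-D3(BJ)/def2-TZVP in eight of ten or more of these steps: allow for as much on a next step of the class. Held against this step: the sum, 7.5 kcal/mol, lies 0.2 kcal/mol from the barrier at B3LYP-D3(BJ)/def2-TZVP, 7.3 kcal/mol: inside the allowance.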